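The reactant `C[Si](C)(C)C/C=[C:9]1\[CH2:5][C:7](=O)[O:1]1` has a four-membered ring of O1, C7, C5 and C9. C7 bears the carbonyl oxygen, and C5 is a methylene group between C7 and C9. C9 carries an exocyclic double bond to a carbon that bears the trimethylsilylmethyl group. C5-C9 and C7-O1 break, and the two fragments are `C[Si](C)(C)CC=[C:9]=[O:1]`, holding C9 and O1, and `[CH2:5]=[C:7]=O`, holding C5 and C7.

The step drawn here, read from left to right, is a [2+2] cycloreversion of a 4-alkylidene beta-lactone to two ketenes.

From the structures one would expect the two ketenes to lie well above the lactone. The forecaster reasoned that the ester carbonyl and the carbon-carbon single bond of the ring outweighed the two weak cumulene systems of the monomers. It expected the silylmethyl group to lower both the barrier and the reaction energy slightly. The barrier was expected to lie above the products, since breaking two bonds of a stable ring through a polar transition state should cost more than the net energy difference.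

Barriers are counted from the reactant at its lowest located minimum; unless something else is named they are given in electronic energy, in the gas phase, at ωB97M-V/def2-TZVP//B3LYP-D3(BJ)/def2-SVP.

For the saddle point, the calculation gives a barrier of 52.9 kcal/mol in electronic energy above the reactant at its lowest located minimum at ωB97M-V/def2-TZVP//B3LYP-D3(BJ)/def2-SVP in the gas phase. The blind forecast of 54.0 kcal/mol for the barrier in electronic energy above the reactant at its lowest located minimum at ωB97M-V/def2-TZVP//B3LYP-D3(BJ)/def2-SVP in the gas phase lies 1.1 kcal/mol over the calculated value and counts as a hit. The separated ketenes come out at a 29.9 kcal/mol reaction energy in electronic energy between the separate, relaxed molecules of the two sides at ωB97M-V/def2-TZVP//B3LYP-D3(BJ)/def2-SVP in the gas phase. As to the products, the blind forecast of 27.0 kcal/mol for the reaction energy in electronic energy between the separate, relaxed molecules of the two sides at ωB97M-V/def2-TZVP//B3LYP-D3(BJ)/def2-SVP in the gas phase lies 2.9 kcal/mol under the calculated value.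

The first correction to the bare electronic energy brings in the zero-point term, which yields a barrier of 49.8 kcal/mol in electronic energy with zero-point energy above the reactant at its lowest located minimum at ωB97M-V/def2-TZVP//B3LYP-D3(BJ)/def2-SVP in the gas phase. The next kind of energy gives a barrier of 50.2 kcal/mol in enthalpy above the reactant at its lowest located minimum at ωB97M-V/def2-TZVP//B3LYP-D3(BJ)/def2-SVP in the gas phase. Harmonic vibrations then yield a barrier of 49.5 kcal/mol in free energy (harmonic, 1 atm) above the reactant at its lowest located minimum at ωB97M-V/def2-TZVP//B3LYP-D3(BJ)/def2-SVP in the gas phase, and the other standard state yields a barrier of 49.5 kcal/mol in free energy (harmonic, 1 M) above the reactant at its lowest located minimum at ωB97M-V/def2-TZVP//B3LYP-D3(BJ)/def2-SVP in the gas phase.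

The treatment of low modes after Grimme places each vibration's entropy between that of a harmonic oscillator and that of a free rotor, closer to the rotor the softer the vibration, while zero-point energy and enthalpy stay harmonic. This treatment gives a barrier of 49.6 kcal/mol in free energy (low modes after Grimme, 1 atm) above the reactant at its lowest located minimum at ωB97M-V/def2-TZVP//B3LYP-D3(BJ)/def2-SVP in the gas phase, and with the other standard state a barrier of 49.6 kcal/mol in free energy (low modes after Grimme, 1 M) above the reactant at its lowest located minimum at ωB97M-V/def2-TZVP//B3LYP-D3(BJ)/def2-SVP in the gas phase.

Turning to the level of theory, the barrier in electronic energy above the reactant at its lowest located minimum in the gas phase, always with the saddle point and the minima on both sides as optimised at B3LYP-D3(BJ)/def2-SVP, comes to 50.9 kcal/mol at B3LYP-D3(BJ)/def2-SVP, 53.2 kcal/mol at B3LYP/6-31G(d), 46.6 kcal/mol at B3LYP-D3(BJ)/def2-TZVP, 51.4 kcal/mol at M06-2X/6-311+G(d,p) and 52.9 kcal/mol at ωB97M-V/def2-TZVP. Level by level, set against B3LYP-D3(BJ)/def2-SVP, B3LYP/6-31G(d)//B3LYP-D3(BJ)/def2-SVP raises the barrier, counted from the reactant at its lowest located minimum, by 2.3 kcal/mol, both in electronic energy in the gas phase. Set against B3LYP-D3(BJ)/def2-SVP, B3LYP-D3(BJ)/def2-TZVP//B3LYP-D3(BJ)/def2-SVP lowers the barrier, counted from the reactant at its lowest located minimum, by 4.3 kcal/mol, both in electronic energy in the gas phase. Set against B3LYP-D3(BJ)/def2-SVP, M06-2X/6-311+G(d,p)//B3LYP-D3(BJ)/def2-SVP moves the barrier, counted from the reactant at its lowest located minimum, by 0.5 kcal/mol, which counts as about the same, both in electronic energy in the gas phase.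

The last comparison concerns continuum models. Going from the gas phase to a conductor-like polarizable continuum model of toluene at B3LYP-D3(BJ)/def2-SVP, in electronic energy, lowers the barrier, counted from the reactant at its lowest located minimum, by 2.5 kcal/mol. Going from the gas phase to the SMD (solvation model based on density) continuum model of toluene at B3LYP-D3(BJ)/def2-SVP, in electronic energy, lowers the barrier, counted from the reactant at its lowest located minimum, by 1.4 kcal/mol. Going from the gas phase to a conductor-like polarizable continuum model of acetonitrile at B3LYP-D3(BJ)/def2-SVP, in electronic energy, lowers the barrier, counted from the reactant at its lowest located minimum, by 4.8 kcal/mol. Going from the gas phase to the SMD (solvation model based on density) continuum model of acetonitrile at B3LYP-D3(BJ)/def2-SVP, in electronic energy, lowers the barrier, counted from the reactant at its lowest located minimum, by 4.4 kcal/mol.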